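How high is the barrier of this step, `C[C:7]#[N+:4][CH2-:8].CC[C:6](C1CC1)=[O:3]>>CC[C@:6]1(C2CC2)[C:7](C)=[N:4][CH2:8][O:3]1`, and what happens to that number when I change the level of theory?

Let us take it slowly, beginning with the bonds. Two new bonds have to be made: C7-C6 forms and C8-O3 forms. Neither structure as drawn requires a sigma bond to be cut outright, while C6-O3 drops to a single bond and N4-C7 drops from a triple to a double bond. Now look at who carries what. In `[CH2-:8][N+:4]#[C:7]C`, C7 bears the methyl group, N4 carries the positive formal charge, and C8 is the methylene end with the negative one. In `CC[C:6](=[O:3])C1CC1`, C6 bears an ethyl group and a cyclopropyl ring, and O3 is the carbonyl oxygen. Follow the atoms round in the product: C6, C7, N4, C8 and O3 make a ring of five. The step drawn here, read from left to right, is a 1,3-dipolar cycloaddition of a nitrile ylide to a carbonyl group.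

The saddle point and the minima on both sides were optimised at B3LYP-D3(BJ)/def2-SVP in the gas phase. Every other level is a single point on those structures. That leaves two questions. How high is the barrier at the level of the optimisation? And what do the single points give for the same saddle point?

Energies are given in electronic energy at B3LYP-D3(BJ)/def2-SVP in the gas phase and a barrier is counted from the separated molecules, unless something else is named. The optimisation level itself gives the step a barrier of 2.6 kcal/mol above the separated molecules, in electronic energy at B3LYP-D3(BJ)/def2-SVP in the gas phase. The next single point supplies a barrier of 9.4 kcal/mol above the separated molecules, in electronic energy at B3LYP/6-31G(d)//B3LYP-D3(BJ)/def2-SVP in the gas phase. The remaining one supplies a barrier of 4.8 kcal/mol above the separated molecules, in electronic energy at B3LYP-D3(BJ)/def2-TZVP//B3LYP-D3(BJ)/def2-SVP in the gas phase.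

What about the two ends of the path, the separated reactants and the ring `CC[C@@]1(C2CC2)OCN=C1C`? Taking the levels in the same order, the calculation has a -51.4 kcal/mol reaction energy between the separate, relaxed molecules of the two sides, in electronic energy at B3LYP-D3(BJ)/def2-SVP in the gas phase. The next entry is a -45.0 kcal/mol reaction energy between the separate, relaxed molecules of the two sides, in electronic energy at B3LYP/6-31G(d)//B3LYP-D3(BJ)/def2-SVP in the gas phase. The remaining entry is a -46.5 kcal/mol reaction energy between the separate, relaxed molecules of the two sides, in electronic energy at B3LYP-D3(BJ)/def2-TZVP//B3LYP-D3(BJ)/def2-SVP in the gas phase.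

Now return to the barrier and set each single point beside the level of the optimisation, one pair at a time. For the pair you met next, from B3LYP-D3(BJ)/def2-SVP to B3LYP/6-31G(d)//B3LYP-D3(BJ)/def2-SVP the barrier, counted from the separated molecules, rises by 6.8 kcal/mol; both barriers are in electronic energy in the gas phase. For the remaining pair, from B3LYP-D3(BJ)/def2-SVP to B3LYP-D3(BJ)/def2-TZVP//B3LYP-D3(BJ)/def2-SVP the barrier, counted from the separated molecules, rises by 2.2 kcal/mol; both barriers are in electronic energy in the gas phase. Outside that comparison, ωB97M-V/def2-TZVP, which benchmarks usually find more accurate, gives this step a reaction energy of -58.2 kcal/mol on the same geometries. ωB97M-V/def2-TZVP also gives this step a barrier of 4.2 kcal/mol, though there it is not clearly the better level.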